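Start from the drawing: `C[CH:6]=[N+:4]=[N-:5].FC(F)[C:9]#[CH:2]>>C[C@@H:6]1[N:4]=[N:5][C:9](C(F)F)=[CH:2]1`. C6, the carbon end of the diazo unit, carries a methyl group and one hydrogen. N4 is the central nitrogen and N5 the terminal one. On the other partner, C9 bears the difluoromethyl group and C2 is the alkyne end with its hydrogen. The step drawn here, read from left to right, is a 1,3-dipolar cycloaddition of a diazo compound to an alkyne. Two bonds form: C6-C2 and N5-C9. That closes a ring of five atoms: C6, N4, N5, C9 and C2. C6-N4 drops to a single bond. C2-C9 is drawn triple on the left and double on the right.

The forecaster reasoned that the diazo compound would act as a nucleophilic dipole through its carbon end. It reasoned that the methyl group on C6 would add a little donor character. The forecaster argued that the difluoromethyl group would lower the empty orbital of the alkyne. It assumed that the stiff alkyne and the bending dipole would both have to distort. The barrier should then sit somewhat below that of an unactivated alkyne. For the reaction energy, the forecaster reasoned that two pi bonds would be exchanged for two new sigma bonds. It expected ring closure and the lost stabilisation of the dipole to offset part of that gain.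

Convention from here on: what follows is electronic energy at ωB97M-V/def2-TZVP on geometries from B3LYP-D3(BJ)/def2-SVP in the gas phase, with each barrier counted from the separated molecules, wherever nothing else is named. The calculation puts the saddle point at a barrier of 10.1 kcal/mol above the separated molecules, in electronic energy at ωB97M-V/def2-TZVP//B3LYP-D3(BJ)/def2-SVP in the gas phase. The blind forecast of 14.0 kcal/mol for the barrier in electronic energy above the separated molecules at ωB97M-V/def2-TZVP//B3LYP-D3(BJ)/def2-SVP in the gas phase proved 3.9 kcal/mol too high.

Now the same saddle point in other kinds of energy. Zero-point energy comes in next, and the step shows a barrier of 11.3 kcal/mol above the separated molecules, in electronic energy with zero-point energy at ωB97M-V/def2-TZVP//B3LYP-D3(BJ)/def2-SVP in the gas phase. Enthalpy comes with a barrier of 10.7 kcal/mol above the separated molecules, in enthalpy at ωB97M-V/def2-TZVP//B3LYP-D3(BJ)/def2-SVP in the gas phase. Free energy then brings a barrier of 23.4 kcal/mol above the separated molecules, in free energy (harmonic, 1 atm) at ωB97M-V/def2-TZVP//B3LYP-D3(BJ)/def2-SVP in the gas phase. The treatment of low modes after Grimme places each vibration's entropy between that of a harmonic oscillator and that of a free rotor, closer to the rotor the softer the vibration, while zero-point energy and enthalpy stay harmonic. That treatment gives a barrier of 24.0 kcal/mol above the separated molecules, in free energy (low modes after Grimme, 1 atm) at ωB97M-V/def2-TZVP//B3LYP-D3(BJ)/def2-SVP in the gas phase. The last switch is the standard state, and the harmonic treatment there gives a barrier of 21.5 kcal/mol above the separated molecules, in free energy (harmonic, 1 M) at ωB97M-V/def2-TZVP//B3LYP-D3(BJ)/def2-SVP in the gas phase. The low-mode treatment there comes with a barrier of 22.1 kcal/mol above the separated molecules, in free energy (low modes after Grimme, 1 M) at ωB97M-V/def2-TZVP//B3LYP-D3(BJ)/def2-SVP in the gas phase.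

Now where the step leads. The step delivers a reaction energy that comes to -62.6 kcal/mol between the separate, relaxed molecules of the two sides, in electronic energy at ωB97M-V/def2-TZVP//B3LYP-D3(BJ)/def2-SVP in the gas phase. The blind forecast of -46.0 kcal/mol for the reaction energy in electronic energy between the separate, relaxed molecules of the two sides at ωB97M-V/def2-TZVP//B3LYP-D3(BJ)/def2-SVP in the gas phase proved 16.6 kcal/mol too high. The path has a reaction energy that comes to -58.8 kcal/mol between the minima at the two ends of the path, in electronic energy at ωB97M-V/def2-TZVP//B3LYP-D3(BJ)/def2-SVP in the gas phase. The step also shows a reaction energy that comes to -54.1 kcal/mol between the minima at the two ends of the path, in electronic energy at B3LYP-D3(BJ)/def2-SVP in the gas phase.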